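Notes on this one, starting from the drawing, where the groups on and next to the reacting atoms can be read straight off: `O=C[C:3]1=[C:7](c2ccccc2)[CH2:5][C:6](=[O:1])[CH2:4]1>>O=C[C:3]([C:7](c1ccccc1)=[CH2:5])=[CH2:4].[C-:6]#[O+:1]`. As drawn, from left to right, this step is a cheletropic loss of carbon monoxide from a cyclic ketone to a diene.

The reactant, `O=C[C:3]1=[C:7](c2ccccc2)[CH2:5][C:6](=[O:1])[CH2:4]1`, is a carbocycle of five atoms holding a ketone and one ring double bond. The ketone carbon is C6, double-bonded to O1 and flanked by two methylene carbons, C4 and C5. C4 is attached to C3 and C5 is attached to C7, and C3 and C7 are the two ends of the ring double bond. C3 carries a formyl group; C7 carries a phenyl ring.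

Two molecules stand on the product side. One is the open-chain diene `[CH2:4]=[C:3](C=O)[C:7](=[CH2:5])c1ccccc1`, with C4 and C5 as its two methylene ends. The other is carbon monoxide, `[C-:6]#[O+:1]`, made up of C6 and O1, with a formal negative charge on C6 and a formal positive charge on O1.

C5-C6 breaks and C4-C6 breaks, and these are the two bonds that tie C6 to the ring. C3-C4 rises to a double bond, and C5-C7 rises to a double bond. C7-C3 drops to a single bond. C6-O1 rises to a triple bond.

Electronic energies in the gas phase are used throughout; the geometries come from B3LYP-D3(BJ)/def2-SVP and stay the same at both levels; each reaction energy is taken between the separate, relaxed molecules of the two sides. At B3LYP-D3(BJ)/def2-SVP this step's reaction energy is 33.9 kcal/mol; at ωB97M-V/def2-TZVP it is 28.0 kcal/mol: a shift of -5.9 kcal/mol. Among the 454 steps counted for this class, the shift has a median of -4.6 kcal/mol, eight of ten from -6.5 kcal/mol to -3.4 kcal/mol; among those counted, this step lies inside that span. For a further step in this class, the estimate of the reaction energy at ωB97M-V/def2-TZVP is the value at B3LYP-D3(BJ)/def2-SVP less 4.6 kcal/mol, usually to within 1.9 kcal/mol, as far as that span reaches from the median; the margin tells how well the one level can stand in for the other in this class, not how accurate either is. Applied to this step, the rule turns 33.9 kcal/mol into 29.3 kcal/mol (less 4.6 kcal/mol), where ωB97M-V/def2-TZVP gives 28.0 kcal/mol; the difference, 1.3 kcal/mol, is inside the margin.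

How often such an estimate holds was counted on some computed cases of the class; for further cases it may hold less often.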